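How far along its path does the saddle point of this step lie, and does it stand where the others of its class stand?

Begin at the reactant end of the path, where no bond has started to change and each molecule still has the bonds it has as drawn. One molecule is `FC(F)(F)[C:7]#[N+:9][O-:8]`, the other is `COC(=O)[C:1](Cl)=[CH2:3]`. The whole step, with labels on the reacting atoms, is `FC(F)(F)[C:7]#[N+:9][O-:8].COC(=O)[C:1](Cl)=[CH2:3]>>COC(=O)[C@:1]1(Cl)[O:8][N:9]=[C:7](C(F)(F)F)[CH2:3]1`.

As drawn, from left to right, this step is a 1,3-dipolar cycloaddition of a nitrile oxide to an alkene.

Take the nitrile oxide atom by atom. C7 has a triple bond to N9 and also bears the trifluoromethyl group. N9 carries the formal positive charge and is bonded to O8, which carries the formal negative charge. The chain of C7, N9 and O8 is the three-atom part of the reaction.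

In the alkene, C1 and C3 share the double bond, and the two ends differ as drawn. C3 is a methylene end with two hydrogens and no other group. C1 bears a chlorine atom and the methyl ester group, whose carbonyl carbon is bonded directly to C1.

Two bonds form in the same step. C7-C3 is a new bond that joins the methylene end to the carbon bearing the trifluoromethyl group. O8-C1 is a new bond that joins the oxygen to the carbon bearing the chlorine atom and the ester group. C3-C1 drops to a single bond. C7-N9 drops to a double bond. O8-N9 is drawn as a single bond on both sides of the reaction.

In the product, C1, O8, N9, C7 and C3 stand in one ring, in that order around it. C1 now has four different neighbours: the chlorine atom, the ester carbon, O8 and C3. C7 keeps the trifluoromethyl group, and C3 keeps its two hydrogens. At the saddle point the reacting atoms form a ring of five atoms, and the ester carbonyl group is s-cis to the reacting C3-C1 double bond.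

How far a bond has come means the share that it has made of its change in Wiberg bond order between the path's two ends; energies are electronic, at B3LYP-D3(BJ)/def2-SVP, in the gas phase, counted from the complex of the two partners. 12.3 kcal/mol is the barrier, -39.3 kcal/mol the reaction energy. At the saddle point C7-C3 measures 2.13 Å (bond order 0.32) and O8-C1 measures 2.61 Å (bond order 0.14). There the two forming bonds have come 23% of their way on the mean; in its class, 1,461 steps computed alike, the median is 26% and eight of ten lie between 21% and 31%: this step lies inside that span. Of these steps the half with a reaction energy of -34.6 kcal/mol or under has its saddle points at a median of 24%, the other half at 29%: in this class the bonds have come less far at the saddle points of the more downhill steps; this step is of the more downhill half. Three classes computed alike, in the order of their median reaction energies, each with that median and with the median of how far the bonds have come at its saddle points: this step's own class, 1,461 steps: -34.6 kcal/mol, 26%; 32 steps of the kind a cycloreversion of a primary ozonide to a carbonyl oxide and a carbonyl compound: -10.1 kcal/mol, 54%; 408 steps of the kind a cheletropic loss of sulfur dioxide from a 3-sulfolene to a diene: +1.1 kcal/mol, 54%. Within 5 points of the median of this step's class: there lie eight of ten or more of its steps, and so much a next step of the class has to allow for; less far the more downhill that next step is. For steps of this kind the more reliable ωB97M-V/def2-TZVP puts the reaction energy about 10 kcal/mol lower than B3LYP-D3(BJ)/def2-SVP does, which would make it about -49 kcal/mol for this step. At ωB97M-V/def2-TZVP the median reaction energy for this step's class would be about -45 kcal/mol in place of -34.6 kcal/mol. At ωB97M-V/def2-TZVP the median reaction energy for the cheletropic loss of sulfur dioxide from a 3-sulfolene to a diene would be about +14 kcal/mol in place of +1.1 kcal/mol.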